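Look first at what sits around the reacting atoms. In `OC[CH:8]=[O:9]` the carbonyl carbon C8 carries a hydrogen and a hydroxymethyl group, and it is double-bonded to O9. In `N[O:6][CH3:5]` the oxygen O6 stands between an amino group and the methyl carbon C5. The product is one molecule, `N[O:6][CH:8](CO)[O:9][CH3:5]`.

Which bonds have to change? C8-O6 forms. O9-C5 forms as well. C5-O6 breaks. The carbonyl bond C8-O9 drops to a single bond. You can count the reacting atoms yourself: C5, O6, C8 and O9 make a ring of four atoms at the saddle point, and the methyl group sits on O6 in the reactant and on O9 in the product.

What would you guess from the drawing alone? A forecaster who saw only the structures tried it. The forecaster reasoned that a methyl carbon held between two oxygens inside so small a ring could not line them up at the angle a displacement prefers. The forecaster argued that the carbonyl bond would have to be given up with no strong driving group, and it expected the barrier to be high for these reasons. The forecaster judged the hydroxymethyl and amino groups to be side issues that would not change the picture. The forecaster thought that the attack of O6 on C8 should be the easy part of the change and the methyl transfer the hard part. It therefore expected C8-O6 to be on the short side for a forming bond, and it expected C5-O6 to be stretched yet still substantially intact. By change in bond order, the forecaster expected C8-O6 to be further along than C5-O6.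

Now the saddle point itself. How long are the three bonds there? The optimised geometry shows C8-O6 at 1.56 Å and O9-C5 at 2.13 Å and C5-O6 at 2.03 Å at the transition state. On the forming bond to the carbonyl carbon, the forecast of 1.85 Å for C8-O6 came out 0.29 Å too long. On the breaking bond, the forecast of 1.98 Å for C5-O6 came out 0.05 Å too short, which counts as a hit.

Lengths of different bonds are awkward to set side by side, and bond orders help you here. A word on what they mean: charges are IAO charges and bond orders are Wiberg bond orders in the IAO basis, at B3LYP-D3(BJ)/def2-SVP on the data set's geometries. The calculation finds that C8-O6 has made 77% of its change in bond order at the transition state, and that C5-O6 has made 59% of its change in bond order. On which of these two is further along: the blind forecast that C8-O6 would be further along than C5-O6 at the transition state has the numbers leaning in its favour: they put C8-O6 ahead, though not by enough on every measure for a firm call. And the new bond to the methyl carbon? The calculation finds that O9-C5 has made 43% of its change in bond order at the transition state, and at the transition state, O9-C5 is less advanced than C8-O6. The carbonyl bond appears as C8-O9 with a bond order of 1.25 at the transition state. Where does the charge sit on the two oxygens? The calculation gives a charge of -0.56 e on O9 and a charge of -0.26 e on O6. Does the saddle point look like one side or the other? By the calculation, the three forming and breaking bonds have made 60% of their change in bond order on average, and this is a central transition state.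

Only now do you need energies, and the convention comes with them: the level is B3LYP-D3/TZVP in the gas phase and the energies are given in electronic energy, unless something else is named; a barrier is counted from the separate reactants, each as the data set optimised it on its own. The energies are the RGD1 data set's own, at B3LYP-D3/TZVP; the set assigned the saddle point to this reaction with a trained classifier and reports no path followed from it at a DFT level; bond orders and charges are ours, at B3LYP-D3(BJ)/def2-SVP on the data set's geometries. How high is the climb? The calculation gives a barrier of 57.4 kcal/mol in electronic energy at B3LYP-D3/TZVP in the gas phase (above the separate reactants, each as the data set optimised it on its own). On that number, the blind forecast of 46.0 kcal/mol for the barrier in electronic energy at B3LYP-D3/TZVP in the gas phase (above the separate reactants, each as the data set optimised it on its own) came out 11.4 kcal/mol too low. How do the two sides compare? The calculation gives a reaction energy of -12.1 kcal/mol in electronic energy at B3LYP-D3/TZVP in the gas phase (between the molecules of the two sides, each as the data set optimised it on its own). For the way back, the calculation gives a reverse barrier of 69.5 kcal/mol in electronic energy at B3LYP-D3/TZVP in the gas phase (above the product as the data set optimised it on its own).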